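In `COC[C@:4]12[CH:8]=[CH:3][C@H:1]([CH2:2][CH2:9]1)[C:11](C#N)=[C:7]2C#N>>COC[c:4]1[cH:8][cH:3][cH:1][c:11](C#N)[c:7]1C#N.[CH2:2]=[CH2:9]` the bonds that have to be broken are C4-C9 and C1-C2, and no new bond has to be made between atoms that stand apart in the reactant. The step drawn here, read from left to right, is a retro-Diels-Alder loss of an alkene from a bicyclooctadiene to an arene.

The reactant `COC[C@:4]12[CH:8]=[CH:3][C@H:1]([CH2:2][CH2:9]1)[C:11](C#N)=[C:7]2C#N` has C4 and C1 as its bridgeheads, joined by three bridges of two carbons each. One bridge is C8 and C3, drawn with a double bond between them. A second is C7 and C11, also drawn with a double bond. The third is C9 and C2, a saturated pair of methylene carbons. C4 carries a methoxymethyl group and C1 a hydrogen. C7 and C11 each carry a cyano group, and C8 and C3 each carry a hydrogen. The two bonds that break are the ones that tie the saturated bridge to the bridgeheads, C9 to C4 and C2 to C1. That bridge departs as `[CH2:2]=[CH2:9]`, and C2-C9 rises to a double bond. The six carbons C4, C8, C3, C1, C11 and C7 make up the ring of the arene `COC[c:4]1[cH:8][cH:3][cH:1][c:11](C#N)[c:7]1C#N`. In that ring C4-C8, C4-C7, C3-C1 and C1-C11 gain double-bond character, and C8-C3 and C11-C7, drawn double in the reactant, are ring bonds of the arene. C4 and C1 each have four neighbours in the reactant and three in the arene. The two cyano groups stand on adjacent ring atoms, with the methoxymethyl group on the ring atom next to C7.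

Barriers are told in electronic energy, at B3LYP-D3(BJ)/def2-SVP; each barrier stands above the reactant at its lowest located minimum; nothing was optimised in a solvent model: the gas-phase geometries are kept, and the energy in such a model is computed on them as they are. For this step a barrier of 29.3 kcal/mol in the gas phase stands beside one of 28.9 kcal/mol in a conductor-like polarizable continuum model of acetonitrile: a change of -0.4 kcal/mol. Taking the 158 counted steps of the class together, the median of the shifts is -0.7 kcal/mol, and -1.2 kcal/mol to -0.1 kcal/mol is the span of eight in ten; this step is one of the counted; it lies within that span. If a further step of this class is in question, the barrier in the gas phase less 0.7 kcal/mol serves as the estimate of the one in the conductor-like model of acetonitrile; that estimate has a margin of 0.6 kcal/mol, the farthest that the span runs from its median; the margin is on the shift alone, not on how true the continuum model is; at 0.6 kcal/mol the margin is over half of the median's 0.7 kcal/mol: the rule says which way the barrier shifts rather than how far. With this step's own numbers the rule reads 29.3 kcal/mol less 0.7 kcal/mol, or 28.6 kcal/mol; computed in the conductor-like model of acetonitrile, the barrier is 28.9 kcal/mol; the two lie 0.3 kcal/mol apart, inside the margin; without the 0.7 kcal/mol of the rule the gap is 0.4 kcal/mol.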